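`N[C:3](=O)[OH:5].CO[CH:7]=[CH2:8]`

Which of the bonds C8-C3, C7-O5, C3-O5 and C7-C8 have to be made or broken in `N[C:3](=O)[OH:5].CO[CH:7]=[CH2:8]>>CO[CH:7]([OH:5])[CH2:8][C:3](N)=O`, and what barrier does the calculation give for this step? In this step a carbon-carbon bond forms, a carbon-oxygen bond forms, a carbon-oxygen bond breaks and a carbon-carbon double bond becomes a single bond; the steps of its class, steps that start from two molecules, taken from a public data set and computed anew, all share this pattern of bonds between the same elements. Membership goes by the changing bonds and by which of them share an atom, not by what else the molecules bear; the largest member has 10 non-hydrogen atoms. One molecule is carbamic acid, `N[C:3](=O)[OH:5]`, whose carbon C3 bears an amino group, a carbonyl oxygen and the hydroxyl oxygen O5, which carries one hydrogen. The other is methyl vinyl ether, `CO[CH:7]=[CH2:8]`, in which C7 and C8 are the two carbons of the vinyl group. C7 bears the methoxy group and one hydrogen, and C8 is a methylene end with two hydrogens. C8-C3 forms between the methylene end and the acid carbon. C7-O5 forms at the carbon that bears the methoxy group. C3-O5 breaks, and O5 keeps its hydrogen. C7-C8 drops to a single bond. At the saddle point the reacting atoms C3, O5, C7 and C8 form a ring of four atoms. In the product, `CO[CH:7]([OH:5])[CH2:8][C:3](N)=O`, C7 bears the methoxy group, the hydroxyl group of O5 and one hydrogen, and C3 is the carbon of a primary amide, joined through C8 to C7. Electronic energies in the gas phase, barriers from the separated molecules; both levels on geometries from B3LYP-D3(BJ)/def2-SVP. From B3LYP/def2-SVP to B3LYP-D3(BJ)/def2-SVP this step's barrier goes from 59.7 kcal/mol to 54.7 kcal/mol: by -5.0 kcal/mol. The class's own record, 179 steps computed alike: a median move of -6.4 kcal/mol, eight of ten from -8.1 kcal/mol to -5.2 kcal/mol: this step lies over the upper end of that span. The rule to carry over to a next step of this class computed alike: barrier at B3LYP/def2-SVP plus the class's median gives the barrier at B3LYP-D3(BJ)/def2-SVP, within 1.7 kcal/mol for eight of ten or more of the steps counted. If nothing is added, this step's barrier at B3LYP/def2-SVP is 5.0 kcal/mol off the one at B3LYP-D3(BJ)/def2-SVP; the class's median added gives a sum of 53.3 kcal/mol, 1.4 kcal/mol away: within the allowance; the allowance is the longer of the span's two sides from the median, so a step beyond the end nearer the median can still lie within the allowance. The 179 steps counted include this step.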